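In `CC=[C:3]=[O:1].CO[C:9](C)=[C:2]=O>>C/C=[C:3]1/[O:1][C:2](=O)[C@@:9]1(C)OC`, two bonds have to be made, C9-C3 and C2-O1, and two double bonds have to become single bonds, C9-C2 and C3-O1. As drawn, from left to right, this step is a [2+2] cycloaddition of two ketenes to a 4-alkylidene beta-lactone (the diketene type). The molecule `CC=[C:3]=[O:1]` is methylketene. Its cumulated chain runs from the carbon that carries the methyl group and one hydrogen, through C3, to O1, with C3 doubly bonded on both sides. C3 bears no hydrogen and has only these two neighbours, and O1 is the terminal oxygen of the chain. The partner `CO[C:9](C)=[C:2]=O` is also a ketene, with two substituents on its terminal carbon: C9 carries a methoxy group and a methyl group and is doubly bonded to C2. C2 is in turn doubly bonded to its own oxygen, an atom without a label that remains a carbonyl oxygen through the step. Each molecule brings one of its two cumulated double bonds to the change: C3-O1 in the one, C9-C2 in the other. The other double bond of each stays: the carbon-carbon double bond at C3 and the carbon-oxygen double bond at C2. In `C/C=[C:3]1/[O:1][C:2](=O)[C@@:9]1(C)OC`, the new bonds C9-C3 and C2-O1 close a four-membered ring of C3, O1, C2 and C9. C3 now bears the exocyclic ethylidene double bond, C2 bears the exocyclic carbonyl oxygen, and C9, with its methyl and methoxy groups, is a stereocentre, drawn as a single configuration. Electronic energies in the gas phase, barriers from the separated molecules; both levels on geometries from B3LYP-D3(BJ)/def2-SVP. -7.6 kcal/mol: by so much this step's barrier moves from B3LYP/def2-SVP, 20.7 kcal/mol, to B3LYP-D3(BJ)/def2-SVP, 13.1 kcal/mol. In its class, 266 steps computed alike, the same change comes to -6.1 kcal/mol in the median and to between -7.6 kcal/mol and -4.8 kcal/mol in eight of ten: this step lies at the lower edge of that span. For a next step of this class computed alike: add the class's median to the barrier at B3LYP/def2-SVP and allow for 1.5 kcal/mol: so near the sum came to the barrier at B3LYP-D3(BJ)/def2-SVP in eight of ten or more of these steps. On this step itself 20.7 kcal/mol with the median added gives 14.6 kcal/mol, 1.5 kcal/mol from the 13.1 kcal/mol at B3LYP-D3(BJ)/def2-SVP: within that allowance.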